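Study notes on one step: `O[C:1]1([C:4]2(O)O[CH2:9]2)C[O:5]1>>O[C:1]1=[C:4](O)O[CH2:9][O:5]C1`.

On seeing these structures the forecaster thought of one ring-enlarging rearrangement of two linked small rings. Reading the drawing is the place to start. C1 and C4 are bonded to each other, and each carries a hydroxyl group. C1 sits in a three-membered ring with O5 and a methylene carbon. C4 sits in a second three-membered ring with C9 and another oxygen. In the product both small rings are gone and one six-membered ring stands in their place, made of C1, C4, the oxygen of the second small ring, C9, O5 and the methylene carbon still attached to C1. The hydroxyl groups stay on C1 and C4. C1-O5 breaks, C4-C9 breaks, the new bond C9-O5 forms, and C4-C1 rises to a double bond. So two bonds break and one forms.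

The forecaster reasoned that opening both small rings and creating a double bond with three oxygen substituents should release a lot of energy. The forecaster argued that the cost should sit in the carbon-carbon bond, since that bond must break while C9 swings from C4 over to O5. The forecaster reasoned that polar carbon-oxygen bonds should open more easily, with help from the hydroxyl group on C1. The forecaster expected C1-O5 to be stretched well beyond a normal length at the transition state, and it expected C4-C9 to be stretched a little further still. A step releasing that much energy should have its transition state midway along the path.

Now the calculation, energies to begin with. Barriers are counted from the minimum at the reactant end of the path; unless something else is named they are given in electronic energy, in the gas phase, at ωB97M-V/def2-TZVP//B3LYP-D3(BJ)/def2-SVP. Keeping the structures of the saddle point and of the minima on both sides as B3LYP-D3(BJ)/def2-SVP gave them, the barrier in electronic energy above the minimum at the reactant end of the path in the gas phase is 66.2 kcal/mol at B3LYP-D3(BJ)/def2-SVP, 76.7 kcal/mol at M06-2X/def2-TZVP and 73.7 kcal/mol at ωB97M-V/def2-TZVP. The blind forecast of 45.0 kcal/mol for the barrier in electronic energy above the minimum at the reactant end of the path at ωB97M-V/def2-TZVP//B3LYP-D3(BJ)/def2-SVP in the gas phase was 28.7 kcal/mol too low. Past the saddle point the step ends on the product side, with a reaction energy in electronic energy between the minima at the two ends of the path at ωB97M-V/def2-TZVP//B3LYP-D3(BJ)/def2-SVP in the gas phase that comes to -24.7 kcal/mol.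

Next the geometry, beginning with the bond that joins C1 to O5 in the small ring. The optimised structures have C1-O5 at 1.42 Å at the reactant end of the path and C1-O5 at 2.19 Å at the transition state. The forecast of 2.05 Å for C1-O5 was 0.14 Å too short, which counts as a hit. Over in the second small ring, the computed path goes from C4-C9 at 1.46 Å at the reactant end of the path to C4-C9 at 1.81 Å at the transition state. The forecast of 2.15 Å for C4-C9 was 0.34 Å too long. The new bond has C9-O5 at 2.39 Å and C9-O5 at 1.39 Å at the product end of the path.

How far has each bond come? Charges are IAO charges and bond orders are Wiberg bond orders in the IAO basis, at B3LYP-D3(BJ)/def2-SVP. The saddle point carries a C1-O5 bond order of 0.23 at the transition state, a C4-C9 bond order of 0.47 and a C9-O5 bond order of 0.25. The two ring carbons share a C4-C1 bond order of 1.28. For the oxygen that changes partners, the structures give O5 with a charge of -0.42 e at the reactant end of the path and O5 with a charge of -0.63 e at the transition state. The methylene in transit appears as C9 with a charge of -0.09 e at the reactant end of the path and C9 with a charge of 0.04 e at the transition state. Put as progress, C1-O5 has covered 77% of the way to its product bond order, and C4-C9 has covered 52% of the way to its product bond order. C9-O5 has covered 25% of the way to its product bond order. The three forming and breaking bonds have made 51% of their change in bond order on average, and the blind forecast that the transition state would be central holds: the transition state is central.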